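Both members start from a furan ring, `C[c:4]1[cH:8]o[c:1](N)[c:3]1C` in the amino member and `C[c:4]1[cH:8]o[c:1](O)[c:3]1C` in the hydroxy member. C1 and C8 are the two ring carbons joined to the ring oxygen. C8 carries a hydrogen, C3 and C4 each carry a methyl group, and C1 carries the group that is varied. The change therefore sits directly on an atom that gains a bond.

What has to happen can be read from the products, `C[C:4]1=[C:3](C)[C:1]2(N)O[CH:8]21` and `C[C:4]1=[C:3](C)[C@:1]2(O)O[C@@H:8]21`. The bond C1-C8 forms across the ring oxygen. This gives a three-membered ring of two carbons and the oxygen, fused to a four-membered carbon ring. The methyl groups are the same on both sides of the comparison.

What would one expect of the two groups? The forecaster reasoned that both groups feed a lone pair into the ring and that the amino group would do this more strongly. It reasoned that the stronger donor would leave the starting ring less stabilised and closer to the diene character that the closure needs. The forecaster argued that C1 would come to bear two heteroatoms as it leaves planarity, and that nitrogen should support such a centre better than oxygen. Any positive character building on C1 was likewise expected to be better carried by the amino group. The forecaster concluded that the amino member would have the lower barrier.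

A word on conventions comes before any energy: barriers are counted from the minimum at the reactant end of the path; unless something else is named they are given in electronic energy, in the gas phase, at ωB97M-V/def2-TZVP//B3LYP-D3(BJ)/def2-SVP. On the order of the two members, the blind forecast that the amino member would have the lower barrier holds: the barrier in electronic energy above the minimum at the reactant end of the path at ωB97M-V/def2-TZVP//B3LYP-D3(BJ)/def2-SVP in the gas phase for the hydroxy member, 87.7 kcal/mol, is higher than that for the amino member, 85.2 kcal/mol. The blind forecast of 2.0 kcal/mol for the gap by which the amino member would lie below the other, both barriers taken in electronic energy above the minimum at the reactant end of the path at ωB97M-V/def2-TZVP//B3LYP-D3(BJ)/def2-SVP in the gas phase, came out 0.5 kcal/mol too small, which counts as a hit.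

How far apart do the two members stand? According to the calculation, the barrier in electronic energy above the minimum at the reactant end of the path at ωB97M-V/def2-TZVP//B3LYP-D3(BJ)/def2-SVP in the gas phase of the hydroxy member lies 2.5 kcal/mol above that of the amino member.

Where along the path does the saddle point lie? Here the transition state is central in both members.

Next comes the distribution of charge over the two atoms that join; bond orders are Wiberg bond orders in the IAO basis and charges are IAO charges, at B3LYP-D3(BJ)/def2-SVP. At the carbon that bears the varied group, the charge on C1 at the transition state of the hydroxy member, 0.51 e, is more positive than that at the transition state of the amino member, 0.42 e. At its partner across the oxygen, the charge on C8 at the transition state of the amino member, -0.25 e, and that at the transition state of the hydroxy member, -0.26 e, are about the same.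

Where does the step end? For the bicyclic products, the reaction energy in electronic energy between the minima at the two ends of the path at ωB97M-V/def2-TZVP//B3LYP-D3(BJ)/def2-SVP in the gas phase for the amino member, 60.9 kcal/mol, is higher than that for the hydroxy member, 59.6 kcal/mol.

The barriers at the level of the geometries remain. The amino member has an 87.6 kcal/mol barrier in electronic energy above the minimum at the reactant end of the path at B3LYP-D3(BJ)/def2-SVP in the gas phase for the amino member. The hydroxy member has a 90.9 kcal/mol barrier in electronic energy above the minimum at the reactant end of the path at B3LYP-D3(BJ)/def2-SVP in the gas phase for the hydroxy member.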